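Look first at what sits on the reacting atoms. In the ylide `C[C:7]#[N+:5][CH2-:2]`, C2 is a methylene end that carries the formal negative charge, N5 carries the positive charge, and C7 bears a methyl group. In the alkyne `COC(=O)[C:9]#[C:6]C(F)(F)F`, C9 bears the methyl ester group and C6 bears the trifluoromethyl group. What must happen? C7-C9 forms and C2-C6 forms, and the product `COC(=O)C1=C(C(F)(F)F)CN=C1C` is a five-membered ring.

How high would you put the barrier from the drawing alone? The forecaster reasoned that the ylide's filled orbital lies high and that the methyl group pushes it higher still. It reasoned that the ester and trifluoromethyl groups pull the alkyne's empty orbital down. With the gap between these orbitals small, the barrier was expected to be small yet positive. For the reaction energy the forecaster argued from bond bookkeeping, with pi bonds traded for two carbon-carbon sigma bonds. It expected a charge-separated dipole turning into a closed-shell ring to release plenty of energy.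

Now you need a convention: energies are given in electronic energy at ωB97M-V/def2-TZVP//B3LYP-D3(BJ)/def2-SVP in the gas phase, unless something else is named, and a barrier is counted from the separated molecules. For this saddle point the calculation gives a -4.0 kcal/mol barrier in electronic energy above the separated molecules at ωB97M-V/def2-TZVP//B3LYP-D3(BJ)/def2-SVP in the gas phase. On the height of the barrier, the blind forecast of 4.0 kcal/mol for the barrier in electronic energy above the separated molecules at ωB97M-V/def2-TZVP//B3LYP-D3(BJ)/def2-SVP in the gas phase lies 8.0 kcal/mol over the calculated value. The blind forecast of -75.0 kcal/mol for the reaction energy in electronic energy between the separate, relaxed molecules of the two sides at ωB97M-V/def2-TZVP//B3LYP-D3(BJ)/def2-SVP in the gas phase lies 31.9 kcal/mol over the calculated value.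

Which other numbers describe the same saddle point? Walk through the kinds of energy. Adding the vibrational ground level comes next: going from electronic energy to electronic energy with zero-point energy at B3LYP-D3(BJ)/def2-SVP in the gas phase moves the barrier, counted from the separated molecules, by 0.8 kcal/mol, which counts as about the same. Then the thermal terms: going from electronic energy to enthalpy at B3LYP-D3(BJ)/def2-SVP in the gas phase moves the barrier, counted from the separated molecules, by 0.5 kcal/mol, which counts as about the same. The free energy of activation is the free energy of the transition state minus that of the starting point, and it is the quantity that enters the rate constant. With it, you find a 10.4 kcal/mol barrier in free energy (harmonic, 1 atm) above the separated molecules at ωB97M-V/def2-TZVP//B3LYP-D3(BJ)/def2-SVP in the gas phase. Treating the low modes differently leaves you with a 10.4 kcal/mol barrier in free energy (low modes after Grimme, 1 atm) above the separated molecules at ωB97M-V/def2-TZVP//B3LYP-D3(BJ)/def2-SVP in the gas phase. Changing the standard state yields an 8.5 kcal/mol barrier in free energy (harmonic, 1 M) above the separated molecules at ωB97M-V/def2-TZVP//B3LYP-D3(BJ)/def2-SVP in the gas phase.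

And from where do you count? There is a second starting point to try, and with it the climb is a 1.9 kcal/mol barrier in electronic energy above the complex of the two partners at ωB97M-V/def2-TZVP//B3LYP-D3(BJ)/def2-SVP in the gas phase. In free energy the same count comes to a 3.2 kcal/mol barrier in free energy (harmonic, 1 atm) above the complex of the two partners at ωB97M-V/def2-TZVP//B3LYP-D3(BJ)/def2-SVP in the gas phase.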